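Question: what does the barrier of the cycloaddition `CC(=O)[C:4]#[N+:3][O-:8].CS(=O)(=O)[C:9](C)=[CH2:7]>>CC(=O)[C:4]1=[N:3][O:8][C@@:9](C)(S(C)(=O)=O)[CH2:7]1` amount to, and how does the figure depend on the kind of energy in which it is quoted?

Two bonds have to be made: C4-C7 forms and O8-C9 forms. The drawn structures show what pays for them. C4-N3 drops to a double bond, and C7-C9 drops to a single bond. The reactants are `CC(=O)[C:4]#[N+:3][O-:8]`, which carries the chain C4, N3, O8, and `[CH2:7]=[C:9](C)S(C)(=O)=O`, which brings the alkene carbons C7 and C9. C7 is the methylene end; C9 bears the methyl group and the methylsulfonyl group. At the transition state the reacting atoms form a ring of five atoms, and the product `CC(=O)C1=NO[C@@](C)(S(C)(=O)=O)C1` keeps these atoms as a five-membered ring.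

How high is the saddle point above the two molecules, and what does each further contribution do to that figure? A convention comes before any figure: barriers are counted from the separated molecules; unless something else is named they are given in electronic energy, in the gas phase, at ωB97M-V/def2-TZVP//B3LYP-D3(BJ)/def2-SVP.

On that footing the saddle point has a 10.8 kcal/mol barrier in electronic energy above the separated molecules at ωB97M-V/def2-TZVP//B3LYP-D3(BJ)/def2-SVP in the gas phase. This is the bare quantity from which the other kinds are reached.

What does the zero-point energy do? According to the frequencies, going from electronic energy to electronic energy with zero-point energy at B3LYP-D3(BJ)/def2-SVP in the gas phase moves the barrier, counted from the separated molecules, by 0.8 kcal/mol, which counts as about the same. The next kind is the enthalpy, and the computed value is an 11.2 kcal/mol barrier in enthalpy above the separated molecules at ωB97M-V/def2-TZVP//B3LYP-D3(BJ)/def2-SVP in the gas phase.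

What happens on the way to free energy? Here going from electronic energy to free energy (harmonic, 1 atm) at B3LYP-D3(BJ)/def2-SVP in the gas phase raises the barrier, counted from the separated molecules, by 13.7 kcal/mol. The result is a 24.5 kcal/mol barrier in free energy (harmonic, 1 atm) above the separated molecules at ωB97M-V/def2-TZVP//B3LYP-D3(BJ)/def2-SVP in the gas phase.

Which figure comes out when the low modes are treated after Grimme? With that treatment the calculation gives a 25.4 kcal/mol barrier in free energy (low modes after Grimme, 1 atm) above the separated molecules at ωB97M-V/def2-TZVP//B3LYP-D3(BJ)/def2-SVP in the gas phase.

The last choice is the standard state. The standard state of a free energy for dissolved species is a fixed reference concentration of one mole per litre for every species, in place of the reference pressure used for a gas. With the harmonic treatment this standard state leads to a 22.7 kcal/mol barrier in free energy (harmonic, 1 M) above the separated molecules at ωB97M-V/def2-TZVP//B3LYP-D3(BJ)/def2-SVP in the gas phase. With both choices made, the same saddle point is quoted as a 23.5 kcal/mol barrier in free energy (low modes after Grimme, 1 M) above the separated molecules at ωB97M-V/def2-TZVP//B3LYP-D3(BJ)/def2-SVP in the gas phase.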